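Let us put both molecules on the board and read them slowly. On one side stands `COc1cc(C)c[n:4]c1`, a six-membered ring with one nitrogen in it. That nitrogen is N4, and it carries no substituent. Each of the two ring carbons next to N4 bears a hydrogen, and the methoxy group and the methyl group each stand one ring atom further on. On the other side stands `C[C:2]1(C(F)(F)F)[O:1][O:3]1`, a three-membered ring of one carbon and two oxygens. The carbon is C2, the oxygens are O1 and O3, and C2 also carries a methyl group and a trifluoromethyl group. Now we write the whole step across the board: `COc1cc(C)c[n:4]c1.C[C:2]1(C(F)(F)F)[O:1][O:3]1>>COc1cc(C)c[n+:4]([O-:1])c1.C[C:2](C(F)(F)F)=[O:3]`. As drawn, from left to right, this step is an oxidation of a pyridine at nitrogen to its N-oxide by a dioxirane.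

Reading across the arrow, we watch O1 change its neighbours. N4-O1 forms. O1-O3 breaks. O1-C2 breaks. O3-C2 rises to a double bond. On the right of the arrow, N4 has a formal plus charge, O1 has a formal minus charge, and the three-membered ring is gone. We now follow these bonds along the path, starting from the reactant end. Here the level is B3LYP-D3(BJ)/def2-SVP in the gas phase, energies are told in electronic energy and a barrier is measured from the complex of the two partners, save where something else is named. Bond orders are Wiberg bond orders in the IAO basis.

We put our finger on O1 and its bonds to N4, O3 and C2. In the calculation, once 25% of the stretch of the path in which the bonds change lies behind, the electronic energy at B3LYP-D3(BJ)/def2-SVP in the gas phase has come to 6.2 kcal/mol above the complex of the two partners; N4-O1 measures 2.03 Å (bond order 0.26), O1-O3 measures 1.73 Å (0.68), O1-C2 measures 1.38 Å (0.93).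

Where on this path does the transition state lie? The transition state lies at 42% of the stretch of the path in which the bonds change. How high is that point? Its computed height is a barrier of 7.3 kcal/mol at B3LYP-D3(BJ)/def2-SVP in the gas phase, in electronic energy, above the complex of the two partners. Beside it we place a barrier of 16.9 kcal/mol at ωB97M-V/def2-TZVP//B3LYP-D3(BJ)/def2-SVP in the gas phase, in electronic energy, above the complex of the two partners.

How far have the bonds come at that point? Early or late is judged here by the bond orders: on average the three forming and breaking bonds have come 33% of their way at the transition state (early under 40%, late over 60%), which makes it early; the place on the way, in per cent of the stretch, is a second measure.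

Do O1-O3 and O1-C2 change together, or one after the other? Along the path O1-C2 lags behind O1-O3. And where is each of these two bonds halfway? O1-O3 is half changed at 41% of the stretch of the path in which the bonds change, and O1-C2 is half changed at 69% of that stretch. The path runs in one stage.

Now we read O1-C2 again, with N4-O1 and O1-O3 beside it. On the computed path, once 75% of the stretch of the path in which the bonds change lies behind, the electronic energy at B3LYP-D3(BJ)/def2-SVP in the gas phase has come to 11.4 kcal/mol below the complex of the two partners; N4-O1 measures 1.44 Å (bond order 1.01), O1-O3 measures 2.24 Å (0.13), O1-C2 measures 1.70 Å (0.43).

The path goes on beyond the point at 75% of that stretch: the energy there is still 28.8 kcal/mol above the minimum at the product end of the path. The calculation gives a -40.2 kcal/mol reaction energy at B3LYP-D3(BJ)/def2-SVP in the gas phase, in electronic energy, between the minima at the two ends of the path.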